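The bonds to be made and broken stand between the labelled atoms of `Fc1cc(F)cc(/[CH:8]=[CH:1]/[CH2:2][B:7]2OCCO2)c1>>Fc1cc(F)cc([C@@H:8]([CH:1]=[CH2:2])[B:7]2OCCO2)c1`: B7-C8 is to form and B7-C2 is to break. The step drawn here, read from left to right, is a 1,3-borotropic shift of an allylboron compound. The reactant is a neutral boronic ester built on a chain of three carbon atoms. Its boron atom, B7, belongs to a five-membered ring with two oxygen atoms and two methylene carbons, and its third bond goes to C2, a methylene carbon of the chain. C2 is joined to C1, and C1 carries a double bond to C8, drawn trans, with C2 and the aryl group on opposite sides. C1 and C8 each bear one hydrogen atom. The aryl group on C8 is a phenyl ring with two fluorine atoms, both meta to the chain. As drawn, reactant and product are isomers, and neither carries a formal charge. Besides the two bonds at boron, two carbon-carbon bonds change: C2-C1 rises to a double bond and C1-C8 drops to a single bond. No bond of the five-membered ring or of the phenyl ring stands among the changes, and each hydrogen atom stays on its carbon. New in the product is a vinyl group made of C1 and C2, with C2 as its methylene end. C8 now bears boron, the aryl group, the vinyl group and hydrogen, and it is drawn as a stereocentre of one defined configuration. B7 retains its two oxygen atoms and now has C8 as its carbon neighbour. The geometries come from B3LYP-D3(BJ)/def2-SVP; the barriers, electronic energies in the gas phase, count from the reactant at its lowest located minimum. +2.3 kcal/mol: by so much this step's barrier moves from B3LYP-D3(BJ)/def2-SVP, 41.9 kcal/mol, to B3LYP-D3(BJ)/def2-TZVP, 44.2 kcal/mol. Of its class 49 steps are computed alike: for them that move has a median of +2.2 kcal/mol, and eight of ten lie between +1.6 kcal/mol and +2.6 kcal/mol: this step lies inside that span. In eight of ten or more of these steps the class's median, added to the barrier at B3LYP-D3(BJ)/def2-SVP, gave the barrier at B3LYP-D3(BJ)/def2-TZVP to within 0.6 kcal/mol: on a next step of the class computed alike allow for that much. On this step itself 41.9 kcal/mol with the median added gives 44.1 kcal/mol, 0.1 kcal/mol from the 44.2 kcal/mol at B3LYP-D3(BJ)/def2-TZVP: within that allowance; without the median added the miss is 2.3 kcal/mol; this step is itself among the 49 steps counted.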